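Seeing `[H]/N=[C:6](\[N:4]=[C:1]=[O:8])[CH:5]=C` on one side and `[O+:8]#[C-:1]` with `C=[CH:5][N:4]=[C:6]=N` on the other, the forecaster thought of a loss of carbon monoxide joined to a shift of the vinyl group. As drawn, N4-C1 breaks, C6-C5 breaks and C5-N4 forms, so the vinyl carbon C5 is bonded to C6 in the reactant and to N4 in the product.

How high would the barrier be? The forecaster reasoned that cleaving the cumulated isocyanate unit should cost a great deal of energy. It reasoned that carbon monoxide would give back only a part of that cost. The forecaster argued that two bonds would be breaking with scant new bonding to compensate at the transition state. It thought that the vinyl group should migrate readily, since its pi system could bridge C6 and N4. In the forecaster's view the imine nitrogen on C6 would also help by building up the new cumulated system. Even with these two aids the forecaster expected a very high barrier.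

What would the transition state look like? The forecaster pictured a three-membered bridge of C5, C6 and N4. It expected C6-C5 to be stretched to an intermediate length. It expected C5-N4 to have closed in from a nonbonded separation to an intermediate length as well.

Where would the transition state stand between the two sides? The forecaster judged that the cleavage of N4-C1 should be the dominant energetic event and should be largely complete there. From this the forecaster concluded that the transition state would be late.

The RGD1 data set gives the saddle point and the energies: electronic energies at B3LYP-D3/TZVP in the gas phase, each side as the set optimised it, each molecule on its own. Ours, on the set's geometries, are the bond orders (Wiberg, IAO basis) and the IAO charges, at B3LYP-D3(BJ)/def2-SVP. The set assigned the saddle point to this reaction with a trained classifier, and it reports no path followed from it at a DFT level.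

Which lengths does the forming bond show? The optimised saddle point has a C5-N4 distance of 1.88 Å at the transition state. For this new bond, the forecast of 1.95 Å for C5-N4 came out 0.07 Å too long, which counts as a hit.

What of the bond that the vinyl carbon gives up? Here the geometry shows a C6-C5 distance of 1.60 Å. The forecast of 1.70 Å for C6-C5 came out 0.10 Å too long, which counts as a hit.

The third changing bond ties the carbon monoxide unit to nitrogen. The same structure has an N4-C1 distance of 1.90 Å, and C5-N4 at the transition state, 1.88 Å, and N4-C1, 1.90 Å, are about the same.

How much bonding do these three contacts carry? In bond orders, the bond order of N4-C1 at the transition state, 0.52, is smaller than that of C6-C5, 0.68. The new contact comes with a C5-N4 bond order of 0.37 at the transition state. Two further bonds change only in their computed order: the saddle point has a C1-O8 bond order of 2.38 and a C6-N4 bond order of 1.46.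

How high does all this stand in energy? The products come with a 24.6 kcal/mol reaction energy. For the way back the data set has a reverse barrier above the separate products that comes to 65.9 kcal/mol. In the forward direction the calculation gives a barrier of 90.5 kcal/mol above the reactant. On that height, the blind forecast of 90.0 kcal/mol for the barrier came out 0.5 kcal/mol too low, which counts as a hit.

How far has each bond come at the saddle point? For the departing carbon monoxide, N4-C1 has made 73% of its change in bond order at the transition state. For the two bonds of the vinyl shift, C6-C5 has made 35% of its change in bond order, and C5-N4 has made 33% of its change in bond order. At the transition state, C6-C5 and C5-N4 are about equally far along. On average the three forming and breaking bonds stand at 47% of their change in bond order at the transition state. As to the position of the transition state, the blind forecast that the transition state would be late does not hold: the saddle point is central.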